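Which bonds have to be made and which broken between the labelled atoms of `COC/[C:5](=[N:6]\C)[CH-:7][N+:4]#[C:3]c1ccccc1>>COC[c:5]1[n:6](C)[c:3](-c2ccccc2)[n:4][cH:7]1`? As drawn, from left to right, this step is a ring closure of a C-imidoyl nitrile ylide to an imidazole. You make one bond, C3-N6, and you break none.

What do you have in the reactant? Read along the open chain of atoms. N6 carries a methyl group and is double-bonded to C5. C5 carries a methoxymethyl group and is bonded to C7, a carbon with one hydrogen and the formal negative charge. C7 is bonded to N4, which has the formal positive charge, and N4 is triple-bonded to C3. C3 carries a phenyl group.

Where are the ends that must meet? They are N6 and C3, and the chain from one to the other counts five atoms, so closing C3-N6 gives a five-membered ring.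

What becomes of the bonds inside that chain? Draw the product ring with alternating double bonds and you see it: C5-N6 drops to a single bond, C7-C5 rises to a double bond, and C3-N4, a triple bond in the reactant, is a double bond in the ring.

What is new in the product? It is a neutral imidazole ring, with both formal charges gone. N6 now has three single bonds, to its methyl group, C5 and C3, and C3 bears its phenyl group between N6 and N4.

The geometries come from B3LYP-D3(BJ)/def2-SVP; the barriers, electronic energies in the gas phase, count from the reactant at its lowest located minimum. This step's barrier is 1.9 kcal/mol at B3LYP-D3(BJ)/def2-SVP and 1.8 kcal/mol at ωB97M-V/def2-TZVP: it moves by -0.1 kcal/mol. Among the 77 steps of its class computed alike the median move is -0.5 kcal/mol; between -1.1 kcal/mol and +1.0 kcal/mol lie eight of ten: this step lies inside that span. The class's median move, -0.5 kcal/mol, is slight, and the allowance is what counts; for a next step computed alike, put the ωB97M-V/def2-TZVP barrier at the B3LYP-D3(BJ)/def2-SVP barrier plus the class's median, allowance 1.5 kcal/mol: no fewer than eight of ten counted steps lay within the allowance. With nothing added this step's barriers at B3LYP-D3(BJ)/def2-SVP and at ωB97M-V/def2-TZVP lie 0.1 kcal/mol apart; with the median added the sum reads 1.4 kcal/mol and misses by 0.4 kcal/mol: within the allowance; for this one step adding the median widens the miss. The 77 steps counted do not include this step.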